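Notes to self, reading the drawing before anything else: `[CH:4]#[N+:5][CH2-:8].O=[N+]([O-])/[CH:1]=[CH:3]/C1CC1>>O=[N+]([O-])[C@@H:1]1[CH:4]=[N:5][CH2:8][C@H:3]1C1CC1`. The alkene carbon C1 bears a nitro group and one hydrogen, and its neighbour C3 bears a cyclopropyl ring and one hydrogen. The alkene is drawn trans, with the nitro group and the cyclopropyl ring on opposite sides of C1-C3. The other molecule has bare ends: C4 carries one hydrogen and C8 carries two, with N5 between them. As drawn, from left to right, this step is a 1,3-dipolar cycloaddition of a nitrile ylide to an alkene.

Take the ylide `[CH:4]#[N+:5][CH2-:8]` as a chain of three heavy atoms. C4 is triple-bonded to N5, and N5 is single-bonded to C8. The drawing puts a formal plus charge on N5 and a formal minus charge on C8. In the alkene `O=[N+]([O-])/[CH:1]=[CH:3]/C1CC1`, the nitro group has its own pair of formal charges, plus on its nitrogen and minus on one oxygen. That group and the cyclopropyl ring are drawn unchanged on both sides of the arrow.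

Two bonds form. C4-C1 joins the one-hydrogen end of the ylide to the nitro-bearing carbon. C8-C3 joins the methylene end to the cyclopropyl-bearing carbon. C1-C3 drops to a single bond.

The product `O=[N+]([O-])[C@@H:1]1[CH:4]=[N:5][CH2:8][C@H:3]1C1CC1` holds a new five-membered ring of four carbons and one nitrogen, and the carbon-nitrogen triple bond of the ylide is now a ring double bond. C1 now bears the nitro group, one hydrogen and two ring bonds; C3 bears the cyclopropyl ring, one hydrogen and two ring bonds, and both are drawn as stereocentres.

Counted from the complex of the two partners: electronic energies, gas phase, geometries from B3LYP-D3(BJ)/def2-SVP throughout. Counted from the separated molecules this step's barrier at B3LYP-D3(BJ)/def2-SVP is 0.8 kcal/mol: the two first bind to a complex 6.6 kcal/mol below them, and it is from that complex that the climb to the saddle point starts; so the barriers here count from it. One caution: in a basis of this size each partner borrows the other's basis functions once the two are close, which lowers the complex and the transition state by a few kcal/mol against the separated molecules (basis-set superposition). +1.0 kcal/mol: by so much this step's barrier moves from B3LYP-D3(BJ)/def2-SVP, 7.4 kcal/mol, to ωB97M-V/def2-TZVP, 8.4 kcal/mol. In its class, 193 steps computed alike, the same change comes to +1.3 kcal/mol in the median and to between +0.5 kcal/mol and +1.9 kcal/mol in eight of ten: this step lies inside that span. A next step of this class computed alike: its barrier at B3LYP-D3(BJ)/def2-SVP plus the class's median, give or take 0.8 kcal/mol, is what to expect at ωB97M-V/def2-TZVP: it held in eight of ten or more of these steps. On this step itself 7.4 kcal/mol with the median added gives 8.7 kcal/mol, 0.3 kcal/mol from the 8.4 kcal/mol at ωB97M-V/def2-TZVP: within that allowance; without the median added the miss is 1.0 kcal/mol; this step is itself among the 193 steps counted.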